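Start where the first thought started, with the structures: `Clc1ccc([N:6]=[N+:5]=[N-:2])cc1.CO[CH:4]=[CH2:3]>>CO[C@H:4]1[N:2]=[N:5][N:6](c2ccc(Cl)cc2)[CH2:3]1`. The forecaster reasoned that N2-C4 and N6-C3 would form in the same step, with no intermediate, so that the barrier would be that of one transition state. As drawn, from left to right, this step is a 1,3-dipolar cycloaddition of an azide to an alkene. Partner A is `[N-:2]=[N+:5]=[N:6]c1ccc(Cl)cc1`, which bears N2, N5 and N6, and partner B is `[CH2:3]=[CH:4]OC`, which bears C3 and C4.

What about the two ends of each partner? The forecaster judged partner B to be strongly electron-rich, and it expected the oxygen lone pair to push density onto C3. That should make C3 the nucleophilic end, and C4 should carry partial positive character. The forecaster expected partner A to be the electron-poor molecule, but it mistook N6 for the accepting site and N2 for the more nucleophilic end, whereas in an azide the substituted nitrogen, N6, is the nucleophilic end and the terminal N2 is the electrophilic one. From its mistaken premise it concluded that nucleophilic C3 should pair with the supposedly electrophilic N6. So you would look for N6-C3 as the more advanced bond, and N2-C4 should lag and be distinctly longer.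

And how high should the barrier be? The forecaster reasoned that partner A would have to bend and give up some of its stabilisation. It expected the methoxy group to offset only part of that cost, and it assumed an entropic penalty on top for joining two molecules. What should the transition state look like? The forecaster expected a strongly exergonic step, and it reasoned that the transition state should therefore resemble the reactants and come early.

Now to the calculation. The path has a single stage. The climb passes through a structure with a single imaginary frequency of 388i cm-1. Where do the two new bonds end up? The path ends with N6-C3 at 1.46 Å at the product end of the path and N2-C4 at 1.49 Å. Now go back to the top of the climb. The optimised structure has N6-C3 at 2.12 Å at the transition state. The forecast of 2.05 Å for N6-C3 turned out 0.07 Å too short, which counts as a hit. Beside it stands N2-C4 at 2.16 Å. The forecast of 2.35 Å for N2-C4 turned out 0.19 Å too long.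

How far have the bonds come? Before you read any bond order, note that bond orders are Wiberg bond orders in the IAO basis and charges are IAO charges, at B3LYP-D3(BJ)/def2-SVP. The new links show N6-C3 with a bond order of 0.34 at the transition state and N2-C4 with a bond order of 0.34. Inside the partners you find N6-N5 with a bond order of 1.38, N2-N5 with a bond order of 2.06 and C3-C4 with a bond order of 1.48. Along the path N2-C4 and N6-C3 change together. On average the two forming bonds stand at 35% of their change in bond order at the transition state. The blind forecast that the transition state would be early holds: this is an early transition state.

How much charge has moved by then? Partner A has taken up 0.13 e of charge at the transition state, and partner B has given up 0.13 e of charge at the transition state.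

Now you can turn to the energies. The setting, unless another is named: free energy (low modes after Grimme, 1 atm), ωB97M-V/def2-TZVP//B3LYP-D3(BJ)/def2-SVP, the gas phase, with a barrier measured from the separated molecules. What does it cost to bend the two molecules into this shape? The electronic distortion energy of partner A at B3LYP-D3(BJ)/def2-SVP in the gas phase, 23.9 kcal/mol, is larger than that of partner B, 9.6 kcal/mol. Against that stands an electronic interaction energy of -16.1 kcal/mol between the two distorted partners at the transition state at B3LYP-D3(BJ)/def2-SVP in the gas phase. And how does the step balance overall? The calculation gives a reaction energy of -12.0 kcal/mol between the separate, relaxed molecules of the two sides, in free energy (low modes after Grimme, 1 atm) at ωB97M-V/def2-TZVP//B3LYP-D3(BJ)/def2-SVP in the gas phase. Last comes the height of the pass. Level after level on the same structures (the saddle point and the minima on both sides, from B3LYP-D3(BJ)/def2-SVP), the barrier in free energy (low modes after Grimme, 1 atm) above the separated molecules in the gas phase reads 30.8 kcal/mol at B3LYP-D3(BJ)/def2-SVP, 28.8 kcal/mol at B3LYP-D3(BJ)/6-31G(d), 31.0 kcal/mol at PBE0-D3(BJ)/def2-SVP, 33.4 kcal/mol at PBE0-D3(BJ)/def2-TZVP and 37.2 kcal/mol at ωB97M-V/def2-TZVP. The blind forecast of 27.5 kcal/mol for the barrier in free energy (low modes after Grimme, 1 atm) above the separated molecules at ωB97M-V/def2-TZVP//B3LYP-D3(BJ)/def2-SVP in the gas phase turned out 9.7 kcal/mol too low.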